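`CC(C)[N:1]=[N+:3]=[N-:6].C[C:9](C)=[CH2:4]`

Which atoms make up the ring in this step, and which bonds change there?

The ring in question has five atoms, N1, N3, N6, C9 and C4, and it stands on the product side of `CC(C)[N:1]=[N+:3]=[N-:6].C[C:9](C)=[CH2:4]>>CC(C)[N:1]1[N:3]=[N:6][C:9](C)(C)[CH2:4]1`. The step drawn here, read from left to right, is a 1,3-dipolar cycloaddition of an azide to an alkene. On the left stand two molecules. The azide `CC(C)[N:1]=[N+:3]=[N-:6]` is isopropyl azide, a chain of three nitrogens, N1, N3 and N6, with the isopropyl group on N1, a formal positive charge on N3 and a formal negative charge on N6. The alkene `[CH2:4]=[C:9](C)C` is isobutene: C4 is its methylene end, and C9 carries two methyl groups. On the right stands one molecule, `CC(C)[N:1]1[CH2:4][C:9](C)(C)[N:6]=[N:3]1`, a triazoline with no formal charge on any atom. Two bonds are new on the product side. N1-C4 forms between the nitrogen that bears the isopropyl group and the methylene end, and N6-C9 forms between the terminal nitrogen and the carbon with the two methyl groups. No pair of atoms comes apart: N1-N3 drops to a single bond, and C4-C9 drops to a single bond.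

Each reaction energy is the difference between the separate, relaxed molecules of the two sides: what the product side has, less what the reactant side has; in this class two molecules become one; a single level serves throughout, B3LYP-D3(BJ)/def2-SVP in the gas phase, for geometries and harmonic frequencies too; each species counts as an ideal gas at 1 atm, 298.15 K. This step has an electronic reaction energy of -27.7 kcal/mol; in free energy it stands at -10.3 kcal/mol: a correction of +17.4 kcal/mol. +14.4 kcal/mol is the entropy term by itself: two freely moving molecules have become one, which trades translation and rotation for vibration; the rest of the correction, +3.0 kcal/mol, is zero-point energy and thermal enthalpy. Whatever the class, over 22,021 computed steps in which two molecules become one, the largest with 28 non-hydrogen atoms, the middle one of the corrections is +18.1 kcal/mol; four in five stay between +16.1 kcal/mol and +19.7 kcal/mol; for a similar step of a class not counted here: add 18.1 kcal/mol to its electronic reaction energy; margin 2.0 kcal/mol. That margin comes from the classes counted, most of them cycloadditions, and does not hold for every class: many steps that join two molecules add only about 15 kcal/mol. In this one class 636 steps are counted: median correction +17.5 kcal/mol, four fifths of them between +16.6 kcal/mol and +18.5 kcal/mol; this step lies inside that range. With the class known, add 17.5 kcal/mol to a further step's electronic reaction energy to get the one in free energy, with a margin of 1.0 kcal/mol, that range's farthest reach from its median; the margins told here describe the correction's spread, not the reaction energy's accuracy. Worked on this step, the rule by the count of molecules gives -9.6 kcal/mol; computed: -10.3 kcal/mol; 0.7 kcal/mol apart, inside the count's margin of 2.0 kcal/mol. The class's rule yields -27.7 kcal/mol plus 17.5 kcal/mol, that is -10.2 kcal/mol, and leaves 0.1 kcal/mol to the computed -10.3 kcal/mol: inside the class's margin of 1.0 kcal/mol; here the class's rule comes nearer.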